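`C/[CH:9]=[N+:1](/C)[O-:2].C/[N:6]=[CH:3]/CC(F)(F)F`

C9-C3 and O2-N6 are the two bonds that have to be made in `C/[CH:9]=[N+:1](/C)[O-:2].C/[N:6]=[CH:3]/CC(F)(F)F>>C[C@@H:9]1[N:1](C)[O:2][N:6](C)[C@H:3]1CC(F)(F)F`. As drawn, from left to right, this step is a 1,3-dipolar cycloaddition of a nitrone to an imine. This way round is one of two ways in which these two partners could add; calculation alone does not settle which way such partners take in an experiment.

What does the nitrone bring? C9 carries a methyl group and a hydrogen and is double-bonded to N1. N1 holds the positive formal charge and carries a methyl group and O2, and O2 holds the negative formal charge.

What does the imine bring? C3 is double-bonded to N6, and N6 carries a methyl group. C3 carries a hydrogen and a methylene group, and that methylene group bears the trifluoromethyl group.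

What has to break for the new bonds to form? One bond of each double bond is lost: C9-N1 drops to a single bond, and C3-N6 drops to a single bond.

What is new in the product? A five-membered ring of C9, N1, O2, N6 and C3 closes. N1 and O2 are neutral, and O2 now links N1 to N6. C9 and C3 are now stereocentres.

The class here is one where two molecules meet at the saddle point; the barriers stand above the separated molecules, and B3LYP-D3(BJ)/def2-SVP, gas phase, supplied energies, geometries and harmonic frequencies. At absolute zero the vibrations still hold energy, the zero-point energy; its change up to the saddle point corrects the electronic barrier. +1.7 kcal/mol: that is the correction of this step, whose barrier is 19.3 kcal/mol in electronic energy and 21.0 kcal/mol with zero-point energy. The median of the corrections over 65 counted steps of this class is +2.0 kcal/mol; between +1.6 kcal/mol and +2.2 kcal/mol lie four of five; the step told here lies inside that range. Expect a further step's barrier with zero-point energy to be its electronic barrier plus 2.0 kcal/mol, with a margin of 0.4 kcal/mol, as in at least four of five counted steps of the class. Here: 21.3 kcal/mol by the sum, 21.0 kcal/mol by the calculation: 0.3 kcal/mol apart, inside the margin.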